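What can be read off the drawn structures before any number is known? Partner A is `[CH2-:6]/[N+:5](C)=[CH:2]\C`, which bears C2, N5 and C6, and partner B is `[CH:9]#[C:1]C(F)(F)F`, which bears C1 and C9. In partner A a positively charged nitrogen, N5, carries a methyl group and lies between two carbons. C6 is a methylene end drawn with the negative charge, and C2 carries a hydrogen and a methyl group. In partner B the trifluoromethyl group is attached to C1, while C9 bears only a hydrogen. The product is a five-membered ring, so two new bonds are needed. C2-C9 forms and C6-C1 forms, and none is marked as breaking.

Which of the two new bonds would one bet on? The forecaster reasoned that electrons flow from the ylide into the alkyne. It reasoned that the donating density lies mainly on the unsubstituted C6, and that the methyl group on C2 should reduce that carbon's share and resist approach. The forecaster thought the trifluoromethyl group made C1 the site for the first encounter (probably a mistake, as that group normally makes the terminal C9 the more electrophilic carbon). C6-C1 was therefore expected to be further along and clearly shorter than C2-C9. The forecaster argued that a reactive dipole and an activated alkyne should give a low barrier, and that bending the linear alkyne should keep it from vanishing.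

How far apart are the carbons at the saddle point, where the reacting atoms form a ring of five? In the optimised structure, C6-C1 at the transition state, 2.66 Å, is shorter than C2-C9, 2.71 Å. For the bond at the methyl-bearing carbon, the blind forecast of 2.45 Å for C2-C9 at the transition state was 0.26 Å too short. The forecast of 2.25 Å for C6-C1 was 0.41 Å too short.

Distances alone do not tell how much bonding exists, so a definition is needed: by bond order is meant the Wiberg bond order in the IAO basis, by charge the IAO charge, at B3LYP-D3(BJ)/def2-SVP. On that scale, the bond order of C2-C9 at the transition state, 0.13, and that of C6-C1, 0.13, are about the same. As to which bond has come further, the blind forecast that C6-C1 would be further along than C2-C9 at the transition state does not hold: at the transition state, C6-C1 and C2-C9 are about equally far along. Where along the path does this point lie? The two forming bonds have made 6% of their change in bond order on average at the transition state, and the transition state is early.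

Which motion carries the system over? The saddle point has a single imaginary frequency of 102i cm-1, and of the stretching of the two forming bonds in the imaginary mode, C6-C1 makes up 59%.

Only now the energies, with the convention stated once: unless something else is named, an energy here is an electronic energy at B3LYP-D3(BJ)/def2-TZVP on geometries from B3LYP-D3(BJ)/def2-SVP in the gas phase, and a barrier is counted from the complex of the two partners. The calculation finds a barrier in electronic energy above the complex of the two partners at B3LYP-D3(BJ)/def2-TZVP//B3LYP-D3(BJ)/def2-SVP in the gas phase that comes to 0.3 kcal/mol. Does that depend on the functional? On the geometries optimised at B3LYP-D3(BJ)/def2-SVP, the saddle point's and those of the minima on both sides, the barrier in electronic energy above the complex of the two partners in the gas phase comes to 0.1 kcal/mol at B3LYP-D3(BJ)/def2-SVP, 0.3 kcal/mol at M06-2X/6-311+G(d,p), -0.4 kcal/mol at PBE0-D3(BJ)/def2-SVP, 0.4 kcal/mol at ωB97X-D/def2-SVP and 0.3 kcal/mol at B3LYP-D3(BJ)/def2-TZVP. The step ends with a reaction energy in electronic energy between the minima at the two ends of the path at B3LYP-D3(BJ)/def2-TZVP//B3LYP-D3(BJ)/def2-SVP in the gas phase that comes to -78.7 kcal/mol. On the height of the climb, the blind forecast of 9.0 kcal/mol for the barrier in electronic energy above the complex of the two partners at B3LYP-D3(BJ)/def2-TZVP//B3LYP-D3(BJ)/def2-SVP in the gas phase was 8.7 kcal/mol too high.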